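Let us put the step on the board: `FC(F)[C:2]#[N+:9][CH-:4][C:8](C(F)(F)F)=[CH2:7]>>FC(F)[C:2]1=[N:9][CH:4]=[C:8](C(F)(F)F)[CH2:7]1`. On the left, a difluoromethyl group sits on C2, the carbon at one end of the triple bond to N9. A trifluoromethyl group sits on C8, the inner carbon of the alkene, and its neighbour C7 is the methylene end. N9 carries the formal positive charge. C4, which bears one hydrogen and stands between N9 and C8, carries the formal negative charge.

The step drawn here, read from left to right, is a 1,5-electrocyclisation of a C-vinyl nitrile ylide.

Now we read across the arrow. C2-C7 forms, and this is the new bond that closes the ring. The drawn product holds a five-membered ring with one nitrogen in it. C4-C8 rises to a double bond, and C8-C7 drops to a single bond. The triple bond is drawn as a double bond in the product, and the formal charges are gone.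

For what comes next, charges are IAO charges and bond orders are Wiberg bond orders in the IAO basis, at B3LYP-D3(BJ)/def2-SVP. So we have some questions for the saddle point. How far apart are the two carbons that must join? How much of the new bond is there, and where do the bonds along the chain stand? What charge do the two joining atoms carry on the way there?

Start with the gap. The calculation finds a C2-C7 distance of 2.44 Å at the transition state, and a C2-C7 distance of 1.50 Å at the product end of the path. How much bond is that? We read a C2-C7 bond order of 0.31 at the transition state, and C2-C7 has made 25% of its change in bond order. And C4-C8, C8-C7 and C4-N9? Here we have a C4-C8 bond order of 1.28, a C8-C7 bond order of 1.57 and a C4-N9 bond order of 1.43.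

On to the two joining atoms. We start from C2 with a charge of -0.06 e at the reactant end of the path and arrive at C2 with a charge of 0.01 e at the transition state. Its partner goes from C7 with a charge of -0.27 e at the reactant end of the path to C7 with a charge of -0.29 e at the transition state.

So where on the path are we? The transition state is early, and along the path the bonds change in one stage.

Now for the climb, and how high it is. The level is ωB97M-V/def2-TZVP//B3LYP-D3(BJ)/def2-SVP in the gas phase, the energies are given in free energy (harmonic, 1 M) and a barrier is counted from the reactant at its lowest located minimum, unless something else is named. For this ring closure the calculation gives a barrier that comes to 11.0 kcal/mol in free energy (harmonic, 1 M) above the reactant at its lowest located minimum at ωB97M-V/def2-TZVP//B3LYP-D3(BJ)/def2-SVP in the gas phase. And where does the step end? It closes with a reaction energy that comes to -50.4 kcal/mol in free energy (harmonic, 1 M) between the reactant and the product, each at its lowest located minimum at ωB97M-V/def2-TZVP//B3LYP-D3(BJ)/def2-SVP in the gas phase.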